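Which bonds have to be made and broken in `CC[C:10]1=[CH:4][C@H:11]2[CH2:1][CH2:3][C@@H:8]1[C:7](C#N)=[C:6]2C#N>>CC[c:10]1[cH:4][cH:11][c:6](C#N)[c:7](C#N)[cH:8]1.[CH2:1]=[CH2:3]`?

As drawn, from left to right, this step is a retro-Diels-Alder loss of an alkene from a bicyclooctadiene to an arene.

Two bonds break: C11-C1 and C8-C3. No pair of atoms that is unbonded in the reactant is bonded in the products.

What is the molecule on the left? It is a bicyclic ring system with C11 and C8 as bridgeheads, each carrying one hydrogen. Three two-carbon bridges join them. One is C1-C3, made of two methylene groups. The second runs through C4 and C10, which are double-bonded to each other; C4 is attached to C11 and carries a hydrogen, and C10 is attached to C8 and carries an ethyl group. The third runs through C6 and C7, also double-bonded to each other; C6 is attached to C11, C7 is attached to C8, and each carries a cyano group.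

What stands on the right? There are two molecules. C1 and C3 leave with their hydrogens as ethene, and C3-C1 rises to a double bond. The other six ring carbons make up a benzene ring, in the order C10, C4, C11, C6, C7, C8.

What becomes of the ring bonds? C11-C4, C11-C6, C10-C8 and C8-C7, single in the reactant, gain double-bond character. C4-C10 and C7-C6, double in the reactant, are bonds of the benzene ring in the product.

By reaction energy is meant the difference between the separate, relaxed molecules of the two sides; the two levels differ in how the energy is computed, not in the structures: the geometries are those of B3LYP-D3(BJ)/def2-SVP; the comparison is of electronic energies in the gas phase. At M06-2X/def2-TZVP this step's reaction energy is 3.8 kcal/mol; at ωB97M-V/def2-TZVP it is 6.8 kcal/mol; the shift is +3.0 kcal/mol. Over 149 counted steps of this class, shifts run from +2.9 kcal/mol to +3.8 kcal/mol in eight cases of ten, with a median of +3.3 kcal/mol; among those counted, this step lies inside that span. On a further step of the class, add 3.3 kcal/mol to its reaction energy at M06-2X/def2-TZVP to estimate the one at ωB97M-V/def2-TZVP, allowing 0.5 kcal/mol, as far as that span reaches from the median; the margin tells how well the one level can stand in for the other in this class, not how accurate either is. This step by the rule: 3.8 kcal/mol plus 3.3 kcal/mol comes to 7.1 kcal/mol; the value computed at ωB97M-V/def2-TZVP is 6.8 kcal/mol, 0.3 kcal/mol away, inside the margin.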